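In the diene `[CH2:6]=[CH:3][C:9]1=[CH:4]CCC1` a vinyl group stands on C9 of a five-membered ring. C9 and C4 share the ring's double bond, while C3 and C6 make up the vinyl group, with C6 as a methylene end. In the partner `[CH2:5]=[CH:2]C=O` an aldehyde group sits on C2, and C5 is again a methylene end. In the product `O=C[C@@H:2]1[CH2:5][CH2:6][CH:3]=[C:9]2CCC[C@H:4]21` the new bonds C6-C5 and C4-C2 have closed a second ring, fused to the old one along C9-C4. As drawn, C6-C3 drops to a single bond, C9-C4 drops to a single bond, C5-C2 drops to a single bond, and C3-C9 rises to a double bond. The reacting atoms form a ring of six at the saddle point, which is the exo one, with the aldehyde's carbonyl group s-cis to the C5-C2 double bond.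

The forecaster reasoned that six electrons would move in one cyclic transition state. It mistakenly thought that a diene with one terminus inside a ring should already lie close to a reactive shape, when in fact C3-C9 lies outside the ring and is free to turn away from that shape; it also thought that the diene's alkyl substitution should make the climb easier than for an unsubstituted diene. The aldehyde group was expected to polarise the partner and to help as well. The forecaster argued that the exo approach should cost somewhat more than the endo one. For the reaction energy the forecaster reasoned that the exchange of two pi bonds for two sigma bonds should release much energy.

A convention comes before any energy: barriers are counted from the separated molecules; unless something else is named they are given in electronic energy, in the gas phase, at ωB97M-V/def2-TZVP//B3LYP-D3(BJ)/def2-SVP. For the climb to the saddle point the calculation gives a 16.8 kcal/mol barrier in electronic energy above the separated molecules at ωB97M-V/def2-TZVP//B3LYP-D3(BJ)/def2-SVP in the gas phase. The blind forecast of 17.0 kcal/mol for the barrier in electronic energy above the separated molecules at ωB97M-V/def2-TZVP//B3LYP-D3(BJ)/def2-SVP in the gas phase lies 0.2 kcal/mol over the calculated value and counts as a hit. On the other side of the saddle point, the blind forecast of -40.0 kcal/mol for the reaction energy in electronic energy between the separate, relaxed molecules of the two sides at ωB97M-V/def2-TZVP//B3LYP-D3(BJ)/def2-SVP in the gas phase lies 3.2 kcal/mol over the calculated value.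

The same saddle point carries other numbers once the kind of energy changes. With vibrations in their ground state, going from electronic energy to electronic energy with zero-point energy at B3LYP-D3(BJ)/def2-SVP in the gas phase raises the barrier, counted from the separated molecules, by 2.0 kcal/mol. For the thermal step, going from electronic energy to enthalpy at B3LYP-D3(BJ)/def2-SVP in the gas phase raises the barrier, counted from the separated molecules, by 1.1 kcal/mol. The free energy follows as a 31.7 kcal/mol barrier in free energy (harmonic, 1 atm) above the separated molecules at ωB97M-V/def2-TZVP//B3LYP-D3(BJ)/def2-SVP in the gas phase. Treating the low modes differently yields a 32.1 kcal/mol barrier in free energy (low modes after Grimme, 1 atm) above the separated molecules at ωB97M-V/def2-TZVP//B3LYP-D3(BJ)/def2-SVP in the gas phase. The standard state of a free energy for dissolved species is a fixed concentration of one mole per litre for each species, in place of a fixed gas pressure. In that standard state the harmonic value is a 29.8 kcal/mol barrier in free energy (harmonic, 1 M) above the separated molecules at ωB97M-V/def2-TZVP//B3LYP-D3(BJ)/def2-SVP in the gas phase.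

The level can be varied too: on the geometries optimised at B3LYP-D3(BJ)/def2-SVP, the saddle point's and those of the minima on both sides, the barrier in electronic energy above the separated molecules in the gas phase comes to 9.2 kcal/mol at B3LYP-D3(BJ)/def2-SVP, 15.8 kcal/mol at M06-2X/def2-TZVP, 13.1 kcal/mol at ωB97X-D/def2-SVP and 16.8 kcal/mol at ωB97M-V/def2-TZVP. As for the first of these changes, set against B3LYP-D3(BJ)/def2-SVP, M06-2X/def2-TZVP//B3LYP-D3(BJ)/def2-SVP raises the barrier, counted from the separated molecules, by 6.6 kcal/mol, both in electronic energy in the gas phase. Likewise, set against B3LYP-D3(BJ)/def2-SVP, ωB97X-D/def2-SVP//B3LYP-D3(BJ)/def2-SVP raises the barrier, counted from the separated molecules, by 3.9 kcal/mol, both in electronic energy in the gas phase. The medium comes at the end: going from the gas phase to the SMD (solvation model based on density) continuum model of toluene at B3LYP-D3(BJ)/def2-SVP, in electronic energy, moves the barrier, counted from the separated molecules, by 0.5 kcal/mol, which counts as about the same. For the second solvent, going from the gas phase to the SMD (solvation model based on density) continuum model of acetonitrile at B3LYP-D3(BJ)/def2-SVP, in electronic energy, moves the barrier, counted from the separated molecules, by 0.4 kcal/mol, which counts as about the same.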